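`CC(C)C/[CH:5]=[CH:2]/[CH2:9][O:4][C:7](C)=[CH2:6]`

Bonds to make and break: C6-C5 forms and O4-C9 breaks. Between those two, C7-O4 rises to a double bond, C9-C2 rises to a double bond, C6-C7 drops to a single bond and C2-C5 drops to a single bond. Whole reaction with labels, for later: `CC(C)C/[CH:5]=[CH:2]/[CH2:9][O:4][C:7](C)=[CH2:6]>>CC(C)C[C@@H:5]([CH2:6][C:7](C)=[O:4])[CH:2]=[CH2:9]`.

The reactant is `[CH2:6]=[C:7](C)[O:4][CH2:9]/[CH:2]=[CH:5]/CC(C)C`, an open-chain ether with O4 as its oxygen. On one side of O4 sits C7, which carries a methyl group and is doubly bonded to the methylene end C6. On the other side sits the methylene carbon C9, attached to C2, and C2 is doubly bonded to C5. C2 and C5 each hold one hydrogen. That double bond is drawn E, with C9 on C2 and the isobutyl group on C5 on opposite sides. Read along the chain, the reacting atoms are C6, C7, O4, C9, C2 and C5, with a double bond at each end of the run, so C6 and C5 are the two ends that get joined. At the transition state these atoms form a ring of six atoms, a boat. Only two groups sit on them: the methyl group on C7 and the isobutyl group on C5.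

The product is `[CH2:9]=[CH:2][C@H:5]([CH2:6][C:7](C)=[O:4])CC(C)C`, an isomer of the reactant and an open-chain ketone with a terminal alkene. O4 is the carbonyl oxygen on C7, and the methyl group stays on C7, so this end is a methyl ketone. C6 is a methylene carbon linking C7 to C5. C5 keeps its isobutyl group and its hydrogen and also carries the C6 arm and a vinyl group made of C2 and C9, with C9 as the terminal methylene. Those four different substituents make C5 a stereocentre, drawn as one configuration.

This reaction's class has a card, which rests on 42 reactions of our own computing; each is, as drawn, a Claisen-type [3,3]-sigmatropic rearrangement of an allyl vinyl or allyl aryl ether, sulfide or amine, and has a path that joins its two ends; all of them are computed here along the path that passes through a boat-shaped saddle point, start from a 2,6-disubstituted allyl vinyl ether, and vary in the (E) group on the end carbon of the allyl part, with a methyl group on the oxygen-bearing vinyl carbon. Energies are electronic energies at ωB97M-V/def2-TZVP//B3LYP-D3(BJ)/def2-SVP in the gas phase; a barrier counts from the minimum at the reactant end of the path. The card's barriers have a median of 34.9 kcal/mol; eight of ten lie between 33.7 kcal/mol and 35.5 kcal/mol. With each member left out in turn, the median of the others misses its barrier by 0.5 kcal/mol on the mean and comes within two kcal/mol for 98% of them. Made without this reaction, the estimate is 34.9 kcal/mol. The calculation gives a barrier of 35.3 kcal/mol. That lies inside the span of the card's middle eight tenths. The estimate came out 0.4 kcal/mol too low, a miss about as large as the card's mean error of 0.5 kcal/mol. At the saddle point, C6-C5 measures 2.38 Å to 2.45 Å in eight of ten of the card's reactions, 2.42 Å by the card's estimate and 2.41 Å in the calculation; O4-C9 measures 1.93 Å to 2.02 Å in eight of ten of the card's reactions, 1.97 Å by the card's estimate and 1.98 Å in the calculation. By how far its bonds have changed, this is a central transition state.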